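Which bonds have to be made and which broken in `CC(C)/[CH:2]=[S+:9]/[O-:3].C/[CH:1]=[CH:8]\c1ccco1>>CC(C)[C@@H:2]1[S:9][O:3][C@H:8](c2ccco2)[C@@H:1]1C`? Two bonds have to be made: C2-C1 forms, and O3-C8 forms. As drawn, no bond is broken outright. C2-S9 drops to a single bond, and C1-C8 drops to a single bond.

The step drawn here, read from left to right, is a 1,3-dipolar cycloaddition of a sulfine (a thiocarbonyl oxide) to an alkene.

What does the sulfine bring? Its carbon, C2, is joined by a double bond to S9, and S9 is joined by a single bond to O3. The drawing places a formal positive charge on S9 and a formal negative charge on O3. The three atoms form an open chain, and its two ends, C2 and O3, are the atoms that take up new bonds.

What stands on C2? It bears an isopropyl group and one hydrogen. S9 has no substituent beyond C2 and O3, and O3 is bonded to S9 alone.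

What does the alkene bring? Its double bond joins C1 to C8, and each of these carbons bears one hydrogen. C1 bears a methyl group. C8 bears a furan ring, attached through the ring carbon next to the furan oxygen. The methyl group and the furan ring are drawn cis across C1-C8.

Which end meets which? C2, the carbon with the isopropyl group, joins C1, the carbon with the methyl group. O3 joins C8, the carbon with the furan ring. The furan ring itself is drawn the same on both sides of the arrow.

What is the product? It is an uncharged saturated ring of five atoms, running C2, S9, O3, C8, C1 and back to C2. S9 and O3 are its two neighbouring heteroatoms. The isopropyl group stays on C2, the methyl group on C1 and the furan ring on C8, and all three of these carbons are drawn with a defined configuration.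

What shape does the saddle point have? There the reacting atoms C2, S9, O3, C8 and C1 form a ring of five atoms, and the transition state is endo.

How far a bond has come means the share that it has made of its change in Wiberg bond order between the path's two ends; energies are electronic, at B3LYP-D3(BJ)/def2-SVP, in the gas phase, counted from the complex of the two partners. 19.2 kcal/mol is the barrier, -25.1 kcal/mol the reaction energy. The saddle point in numbers: C2-C1 2.14 Å (bond order 0.43) and O3-C8 2.39 Å (bond order 0.21). There the two forming bonds have come 33% of their way on the mean; in its class, 299 steps computed alike, the median is 37% and eight of ten lie between 33% and 39%: this step lies at the lower edge of that span, within a point of its end. Up to a reaction energy of -30.6 kcal/mol, their median, these steps make up the more downhill half, with saddle points at a median of 36%; the other half at 38%: in this class the bonds have come less far at the saddle points of the more downhill steps; this step is of the less downhill half. From class to class: of the 87 classes computed alike, the third whose median reaction energies are the most downhill (-107.9 kcal/mol to -31.5 kcal/mol) has its classes' saddle points at a median of 27%, the middle third 39%, the third at the uphill end (-9.5 kcal/mol to +39.7 kcal/mol) 51%; this step's class, at -30.6 kcal/mol, is of the middle third; for related steps textbooks know this direction, the more downhill the earlier the saddle point, as the Hammond postulate. A next step of this step's class has 4 points to allow for around the class's median: eight of ten or more of its steps keep within that; less far the more downhill that next step is. This step's barrier is better taken from ωB97M-V/def2-TZVP, which on the same geometries gives 28.1 kcal/mol. At ωB97M-V/def2-TZVP the median reaction energy for this step's class would be about -27 kcal/mol in place of -30.6 kcal/mol.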